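Notes to self, the bonds to make and break in `C[C@H](c1c(F)c(F)c(F)c(F)c1F)[CH:8]=[O+:4][BH3-:9]>>C[C@H](c1c(F)c(F)c(F)c(F)c1F)[CH2:8][O:4][BH2:9]`: H9-C8 forms and B9-H9 breaks. Reading the left side, C8 is doubly bonded to O4, O4 carries a formal plus charge, and B9 carries a formal minus charge and three hydrogens, H9 among them. On the right, neither O4 nor B9 has a formal charge, and C8-O4 drops to a single bond. B9 stays attached to O4 and keeps two hydrogens. Both B9 and C8 are bonded to O4, so H9 moves between two atoms that share a neighbour. The carbon next to C8 carries a methyl group and a pentafluorophenyl ring, and these look the same on both sides.

The step drawn here, read from left to right, is a hydride shift from boron to carbon in the Lewis adduct of a borane and a carbonyl compound.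

The saddle point and the minima on both sides were optimised at B3LYP-D3(BJ)/def2-SVP in gas phase, and every other level here is a single point on those structures. Two questions for this step: how high is the barrier, and how far does its number shift from level to level while the structures stay put?

Energies are given in electronic energy at B3LYP-D3(BJ)/def2-SVP in the gas phase, unless something else is named, and a barrier is counted from the reactant at its lowest located minimum. Starting from the level of the geometry, the calculation gives a 14.8 kcal/mol barrier in electronic energy above the reactant at its lowest located minimum at B3LYP-D3(BJ)/def2-SVP in the gas phase. The step comes with a reaction energy of -40.7 kcal/mol in electronic energy between the separate, relaxed molecules of the two sides at B3LYP-D3(BJ)/def2-SVP in the gas phase.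

Now swap the basis set alone and keep everything else in the level's name. This single point yields a 14.4 kcal/mol barrier in electronic energy above the reactant at its lowest located minimum at B3LYP-D3(BJ)/6-31G(d)//B3LYP-D3(BJ)/def2-SVP in the gas phase. The same structures also give a reaction energy of -40.6 kcal/mol in electronic energy between the separate, relaxed molecules of the two sides at B3LYP-D3(BJ)/6-31G(d)//B3LYP-D3(BJ)/def2-SVP in the gas phase. What is the shift? Going from B3LYP-D3(BJ)/def2-SVP to B3LYP-D3(BJ)/6-31G(d)//B3LYP-D3(BJ)/def2-SVP, in electronic energy in the gas phase, moves the barrier, counted from the reactant at its lowest located minimum, by 0.4 kcal/mol, which counts as about the same.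

One level remains. Its single point comes out as a 15.6 kcal/mol barrier in electronic energy above the reactant at its lowest located minimum at B3LYP/6-31G(d)//B3LYP-D3(BJ)/def2-SVP in the gas phase. For the two sides it has a reaction energy of -39.3 kcal/mol in electronic energy between the separate, relaxed molecules of the two sides at B3LYP/6-31G(d)//B3LYP-D3(BJ)/def2-SVP in the gas phase. And the shift for this one? Going from B3LYP-D3(BJ)/def2-SVP to B3LYP/6-31G(d)//B3LYP-D3(BJ)/def2-SVP, in electronic energy in the gas phase, moves the barrier, counted from the reactant at its lowest located minimum, by 0.8 kcal/mol, which counts as about the same.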